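What could the forecaster see? It could see the structures, the bonds that change, the level and the medium. It could see no number of the calculation. I begin with the same drawing: `O=c1o[cH:7][cH:8][cH:1][c:2]1C(F)(F)F.CC(=O)[C:4]#[CH:5]>>CC(=O)[C:4]1=[CH:5][C@H:7]2OC(=O)[C@:2]1(C(F)(F)F)[CH:1]=[CH:8]2`. The step drawn here, read from left to right, is a Diels-Alder reaction of a 2-pyrone with an alkyne. Partner A is `O=c1o[cH:7][cH:8][cH:1][c:2]1C(F)(F)F`, which bears C1, C2, C7 and C8, and partner B is `[CH:5]#[C:4]C(C)=O`, which bears C4 and C5.

I read the atoms off the drawing. C2 carries the trifluoromethyl group. C7 stands next to the ring oxygen. C4 carries the acetyl group, and C5 is the alkyne end with its hydrogen. Two bonds form: C2-C4 and C7-C5. The ring oxygen and the ring carbonyl carbon link C7 to C2 on both sides of the arrow.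

I set out the forecaster's reasoning in order. The forecaster reasoned that the acetyl group on C4 would make C5 the electrophilic end of the alkyne. It mistook C7 for the more nucleophilic end of the diene, though in this pyrone C7 is the electrophilic end. The forecaster argued that the trifluoromethyl group would drain density from C2. The forecaster expected C7-C5 to be clearly shorter at the transition state, and it expected C2-C4 to be the longer of the two. The forecaster thought that the pyrone ring would have to give up its ring stabilization. It judged that the two partners would offer no strong donor-acceptor pairing, since both would be electron-poor. The forecaster assumed that uniting two molecules would add an entropic cost. The forecaster concluded with one figure for the barrier. The forecaster pictured a central transition state between the reactants and the bicyclic adduct.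

I turn to the calculation and go to the saddle point. It is a true saddle point, with a single imaginary frequency of 505i cm-1. The optimised structure has C7-C5 measuring 1.96 Å at the transition state. The forecast of 2.15 Å for C7-C5 came out 0.19 Å too long. The other forming bond comes next. In the computed geometry I find C2-C4 measuring 2.59 Å. The forecast of 2.45 Å for C2-C4 came out 0.14 Å too short, which counts as a hit. For scale I note C2-C4 measuring 1.55 Å at the product end of the path and C7-C5 measuring 1.51 Å. Now the motion in that mode. C7-C5 makes up 88% of the stretching of the two forming bonds in the imaginary mode, and C2-C4 makes up 12% of the stretching of the two forming bonds in the imaginary mode.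

I need the electrons too. A word on the measure: the bond orders are of Wiberg's kind, in the IAO basis and the charges are IAO charges, at B3LYP-D3(BJ)/def2-SVP. At the saddle point I read a bond order of 0.21 for C2-C4 at the transition state and a bond order of 0.47 for C7-C5. Around the ring stand a bond order of 1.44 for C1-C8, a bond order of 1.42 for C2-C1 and a bond order of 1.30 for C8-C7. The alkyne carbons of partner B show a bond order of 2.38 for C4-C5. How far has each forming bond come? C2-C4 has covered 22% of the way to its product bond order. C7-C5 has covered 47% of the way to its product bond order. On average the two forming bonds stand at 34% of their change in bond order. The blind forecast that the transition state would be central does not hold: this is an early transition state.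

Now the energy. The level is ωB97M-V/def2-TZVP//B3LYP-D3(BJ)/def2-SVP in the gas phase and the energies are given in free energy (harmonic, 1 atm), unless something else is named; a barrier is counted from the separated molecules. I fix the two ends of the step. The calculation gives a reaction energy in free energy (harmonic, 1 atm) between the separate, relaxed molecules of the two sides at ωB97M-V/def2-TZVP//B3LYP-D3(BJ)/def2-SVP in the gas phase that comes to -19.0 kcal/mol. Then the cost of the change of shape. The electronic distortion energy of partner B at B3LYP-D3(BJ)/def2-SVP in the gas phase, 13.4 kcal/mol, is smaller than that of partner A, 20.1 kcal/mol. The 20.1 kcal/mol of electronic energy to distort partner A, the 13.4 kcal/mol of electronic energy to distort partner B and the electronic interaction energy of -18.6 kcal/mol between them add up to the barrier of 14.9 kcal/mol in electronic energy above the separated molecules at B3LYP-D3(BJ)/def2-SVP in the gas phase. Now the free energy. The climb comes out as a 35.0 kcal/mol barrier in free energy (harmonic, 1 atm) above the separated molecules at ωB97M-V/def2-TZVP//B3LYP-D3(BJ)/def2-SVP in the gas phase. The blind forecast of 30.0 kcal/mol for the barrier in free energy (harmonic, 1 atm) above the separated molecules at ωB97M-V/def2-TZVP//B3LYP-D3(BJ)/def2-SVP in the gas phase came out 5.0 kcal/mol too low.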